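`[RhH:4]<-1(<-[C-]#[O+])(<-[CH:3](OC(=O)N2C(C[C@@H]3[C@@H]2CC[C@H]3C(=O)OCc2ccccc2)=O)=[CH2:1]1)(<-[P](C1CCCCC1)(C1CCCCC1)C1CCCCC1)<-[C-]#[O+]`

The organic partner is a vinyl carbamate, held side-on on rhodium through C3 and C1 of its vinyl group: `[RhH:4]<-1(<-[C-]#[O+])(<-[CH:3](OC(=O)N2C(C[C@@H]3[C@@H]2CC[C@H]3C(=O)OCc2ccccc2)=O)=[CH2:1]1)(<-[P](C1CCCCC1)(C1CCCCC1)C1CCCCC1)<-[C-]#[O+]>>[Rh:4](<-[C-]#[O+])([C@@H:3]([CH3:1])OC(N1[C@@H]2[C@H]([C@H](C(OCc3ccccc3)=O)CC2)CC1=O)=O)(<-[C-]#[O+])<-[P](C1CCCCC1)(C1CCCCC1)C1CCCCC1`. C3 carries the carbamate oxygen, and C1 is the methylene end of the alkene. The carbamate nitrogen sits in a lactam ring, which is fused to a carbocycle with a benzyl ester on its rim. This whole framework lies away from the metal and passes through the step with its ring bonds intact.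

The step is a hydride shift from rhodium to the end carbon of a bound alkene. H4 sits on Rh4 beside the alkene, and C1 is the atom that receives it. In the starting complex Rh4 holds tricyclohexylphosphine and two carbon monoxide ligands. These ligands stay on the metal from start to end of the drawing. A neural network potential named OrbMol v2 provided both energies and geometries. As drawn, C1-H4 forms, and Rh4-H4 and Rh4-C1 break. C3 keeps its hold on Rh4 and becomes the carbon of an alkyl group on the metal.

The drawing leaves several matters open. Does the alkene already lie ready for H4, or must it move first? How many arrangements of the ligands stand behind the numbers? How far has H4 gone from Rh4 toward C1 at the transition state, and what happens to C3-C1 on the way?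

At the start the alkene lies across the line from Rh4 to H4, so its turn is part of the climb. One arrangement of the ligands was computed. Rh4-H4 is 1.56 Å before the step and 1.61 Å at the saddle. At the transition state C1-H4 is 1.63 Å, after the step 1.09 Å. Rh4-C1 is 2.24 Å in the transition state, and at the transition state Rh4-C3 comes to 2.10 Å. C3-C1 passes from 1.39 Å before the step to 1.42 Å in the transition structure and to 1.52 Å after the step. The angle C3-Rh4-H4 measures 77° in the transition state, and the angle Rh4-H4-C1 measures 87° at the saddle point. After the step, C3 carries Rh4, the carbamate oxygen and a methyl group that contains H4.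

OrbMol v2 was fitted to ωB97M-V/def2-TZVPD, and a small network taught at this level on like steps corrected its electronic energies. The electronic energies hold no zero-point energy, and a hydrogen moves in this step. Barriers count from the first minimum, as gas-phase electronic energy. This step has a barrier of 13.3 kcal/mol. The barrier belongs to a single initial conformer. The second minimum sits 13.3 kcal/mol below the first. Just this step of the cycle was calculated.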